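In `Oc1[nH]c[n:3][cH:2]1>>Oc1[nH][cH+][nH:3][c-:2]1` the bond N3-H2 has to be made and the bond C2-H2 has to be broken. A hydrogen-nitrogen bond forms and a carbon-hydrogen bond breaks: this pattern the step shares with the other members of its class, steps that start from one molecule, all from two public data sets, all recomputed alike. In the steps of one class the same bonds change and the same ones share an atom; the members have at most 9 non-hydrogen atoms.

The reactant is a hydroxyimidazole, a five-membered ring of three carbon atoms and two nitrogen atoms, drawn without formal charges. One ring nitrogen carries a hydrogen atom and the other, N3, carries none. N3 has two ring neighbours: C2 and the carbon that stands between the two nitrogen atoms. C2 is the ring carbon that bears H2, and its second ring neighbour is the carbon with the hydroxy group, which is in turn joined to the hydrogen-bearing nitrogen. H2 is thus exchanged between two ring atoms that are directly bonded to each other, within the one molecule. In the product N3 bears the former H2, and both ring nitrogen atoms now carry a hydrogen atom. C2 bears no hydrogen and carries a formal negative charge, and the ring carbon between the two nitrogen atoms carries a formal positive charge.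

Gas phase, electronic energies, barriers from the minimum at the reactant end of the path; the geometries come from B3LYP-D3(BJ)/def2-SVP. The barrier of this step: 83.6 kcal/mol at B3LYP-D3(BJ)/def2-SVP; 83.0 kcal/mol at ωB97M-V/def2-TZVP; the move, -0.6 kcal/mol. Among the 223 steps of its class computed alike the median move is -0.8 kcal/mol; between -2.2 kcal/mol and +1.9 kcal/mol lie eight of ten: this step lies inside that span. Here the allowance outweighs the class's median move, -0.8 kcal/mol; the barrier at ωB97M-V/def2-TZVP of a next step computed alike is estimated by its barrier at B3LYP-D3(BJ)/def2-SVP with the class's median added, give or take 2.7 kcal/mol: it held in eight of ten or more of these steps. This step's own barriers, 83.6 kcal/mol at B3LYP-D3(BJ)/def2-SVP and 83.0 kcal/mol at ωB97M-V/def2-TZVP, differ by 0.6 kcal/mol; once the median is added the distance is 0.2 kcal/mol (the sum: 82.8 kcal/mol): within the allowance. This step belongs to the 223 steps counted.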